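`CC[N+:4](=[CH2:8])[O-:1].NC(=O)[CH:6]=[CH2:2]>>CC[N:4]1[CH2:8][CH2:2][C@@H:6](C(N)=O)[O:1]1`

`C=CC[N+:4](=[CH2:8])[O-:1].NC(=O)[CH:6]=[CH2:2]>>C=CC[N:4]1[CH2:8][CH2:2][C@H:6](C(N)=O)[O:1]1`

Taken from left to right as drawn, the one reaction is a 1,3-dipolar cycloaddition of a nitrone to an alkene and so is the other.

Apart from the configuration drawn at C6, which is arbitrary as each reaction gives both enantiomers, the one change between the two drawings is the group on N4: an ethyl group in the ethyl member, an allyl group in the allyl member. Left-hand side, both members: two separate molecules. One is a nitrone, with N4 carrying that group, a double bond to the methylene carbon C8 and a single bond to O1; it has a formal plus on N4 and a formal minus on O1. The other is an alkene, with C2 as its methylene end and C6 as the carbon bearing the carbamoyl group. Right-hand side, both members: one molecule with a ring of five atoms, running N4, C8, C2, C6, O1 and back to N4, with the carbamoyl group on C6. Two bonds are new there: C8-C2 forms and O1-C6 forms. Two double bonds are gone: C8-N4 drops to a single bond, and C2-C6 drops to a single bond. Both formal charges are gone as well. Now the varied group. On the left-hand side it stands directly on N4, one of the atoms whose bonds change. On the right-hand side it stands on that same atom, outside the ring.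

The structures of reactants and products were optimised once, in the gas phase, and both media use them; what is compared throughout is the electronic reaction energy at B3LYP-D3(BJ)/def2-SVP; reaction energies are ranked with their signs, the more negative being the lower, and not ranked at 1.0 kcal/mol or less apart; one definition serves both members: right-hand side less left-hand side, taken between the separate, relaxed molecules of the two sides.

In the gas phase the ethyl member shows a reaction energy of -34.3 kcal/mol, the allyl member one of -36.0 kcal/mol; the allyl member's reaction energy is the lower of the two, by 1.7 kcal/mol.

For the reaction energy in a conductor-like polarizable continuum model of toluene the calculation returns -31.3 kcal/mol for the ethyl member and -33.2 kcal/mol for the allyl member; the allyl member's reaction energy is the lower of the two, by 1.9 kcal/mol.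

Run the allyl member's reaction forwards and the ethyl member's backwards, on paper: the energy of that exchange is the allyl member's reaction energy less the ethyl member's.

On going from the gas phase to the conductor-like model of toluene the reaction energy of the ethyl member shifts by +3.0 kcal/mol, the one of the allyl member by +2.8 kcal/mol; the difference between the two changes by 0.2 kcal/mol, from -1.7 kcal/mol to -1.9 kcal/mol.

Within the class (286 counted pairs from 353 reactions), a pair's difference changes by a median of 0.4 kcal/mol, against 2.1 kcal/mol for a reaction energy alone, both as sizes; in eight pairs out of ten the change is 0.7 kcal/mol or less; a lower member can be named in the gas phase in 195 pairs: in the conductor-like model of toluene the same member is lower in 176, the other in none, and the call is too close in 19; this pair is part of that count.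

For one more pair from the class, the difference in the gas phase serves as the estimate in the conductor-like model of toluene, to within 0.7 kcal/mol eight times out of ten; the lower member stays the lower in 176 of 195 pairs that can be ranked; for a single reaction energy the median shift is 2.1 kcal/mol, two times the difference's 0.4 kcal/mol or more; the 0.7 kcal/mol reflects how the differences scatter, not how accurate the continuum model is.

For this pair the rule is off by 0.2 kcal/mol, a miss within the 0.7 kcal/mol that covers eight pairs in ten; and the allyl member keeps the lower reaction energy from the gas phase to the conductor-like model of toluene.

How often such an estimate holds was counted on some computed cases of the class; for further cases it may hold less often.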